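Start with what our forecaster could see, and what it could not. It had the structures, the bonds that change, the level, the medium and the question it was asked, and it had no number from the calculation. You get the same view of the step:

`C/[CH:1]=[CH:8]/CCC/[CH:4]=[CH:5]/[CH:9]=[CH:7]/Cl>>C[C@@H:1]1[C@H:8]2CCC[C@@H:4]2[CH:5]=[CH:9][C@@H:7]1Cl`

The step drawn here, read from left to right, is an intramolecular Diels-Alder reaction.

What can you read off this drawing? Take the chain from the left. A methyl group sits on C1, and C1 is double-bonded to C8. From C8 a tether of three methylene groups runs to C4. C4 is double-bonded to C5, C5 is singly bonded to C9, and C9 is double-bonded to C7, which carries the chlorine. Two bonds form, C4-C8 and C7-C1. C5-C9 rises to a double bond, and C4-C5, C9-C7 and C8-C1 each drop to a single bond. The drawn product holds a six-membered ring and a five-membered ring, and the two rings share one bond. The transition state in question is trans.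

What would somebody make of this with no computer? The forecaster reasoned that the short tether would hold C4 and C8 close. It expected C4-C8 to have come a good way at the transition state, since neither atom carried an extra group. The forecaster judged that the chlorine on C7 and the methyl group on C1 would hold C7-C1 back, and that this bond should stand distinctly longer. It argued that the chlorine would make the diene a slightly poorer partner, and that the trans ring fusion would cost energy. The forecaster assumed that both effects would push the barrier up, and that closing the ring within one molecule would keep it from going to extremes. The forecaster pictured a transition state central between reactant and product. It guessed a figure for the barrier and for each of the two lengths.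

Now to the calculation. Is there a saddle point joining these two ends? The optimised structure has a single imaginary frequency of 477i cm-1, and along the path the bonds change in one stage.

How long are the forming bonds there? The saddle point shows C4-C8 at 2.16 Å at the transition state. The forecast of 2.15 Å for C4-C8 proved 0.01 Å too short, which counts as a hit. The other new bond has C7-C1 at 2.32 Å. The forecast of 2.40 Å for C7-C1 proved 0.08 Å too long, which counts as a hit. C4-C8 at the transition state, 2.16 Å, is shorter than C7-C1, 2.32 Å. The finished bonds stand at C4-C8 at 1.54 Å at the product end of the path and C7-C1 at 1.56 Å.

Your next question is how far each bond has changed. The charges are IAO charges and the bond orders are of Wiberg's kind, in the IAO basis, at B3LYP-D3(BJ)/def2-SVP. The saddle point has a C4-C8 bond order of 0.38 at the transition state and a C7-C1 bond order of 0.34. Along the chain of C4, C5, C9 and C7 you find a C5-C9 bond order of 1.39, a C4-C5 bond order of 1.45 and a C9-C7 bond order of 1.48. The old double bond of the other partner shows a C8-C1 bond order of 1.48.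

And the charges on two of the reacting carbons? The calculation assigns a charge of -0.12 e on C4 at the reactant end of the path and a charge of -0.09 e on C4 at the transition state. Beside them stand a charge of -0.15 e on C7 at the reactant end of the path and a charge of -0.15 e on C7 at the transition state.

Where does all this put the saddle point on the way from reactant to product? C4-C8 has made 39% of its change in bond order, and C7-C1 has made 34% of its change in bond order. On average the two forming bonds stand at 37% of their change in bond order. The blind forecast that the transition state would be central does not hold: this is an early transition state.

That leaves the energies. The setting, unless another is named: electronic energy, PBE0-D3(BJ)/def2-TZVP//B3LYP-D3(BJ)/def2-SVP, the gas phase, with a barrier measured from the minimum at the reactant end of the path. The step as a whole comes with a reaction energy that comes to -33.7 kcal/mol in electronic energy between the minima at the two ends of the path at PBE0-D3(BJ)/def2-TZVP//B3LYP-D3(BJ)/def2-SVP in the gas phase.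

Does a continuum medium change the climb? The barrier, counted from the reactant at its lowest located minimum, moves by 0.7 kcal/mol on the way from the gas phase into the SMD (solvation model based on density) continuum model of toluene, at B3LYP-D3(BJ)/def2-SVP, in electronic energy: the two values count as about the same. The barrier, counted from the reactant at its lowest located minimum, moves by 0.6 kcal/mol on the way from the gas phase into the SMD (solvation model based on density) continuum model of acetonitrile, at B3LYP-D3(BJ)/def2-SVP, in electronic energy: the two values count as about the same.

And how high is the climb across the methods you could pick? The barrier in electronic energy above the minimum at the reactant end of the path in the gas phase, always with the saddle point and the minima on both sides as optimised at B3LYP-D3(BJ)/def2-SVP, comes to 21.5 kcal/mol at B3LYP-D3(BJ)/def2-SVP, 24.0 kcal/mol at M06-2X/6-31G(d), 27.4 kcal/mol at ωB97X-D/6-311+G(d,p), 25.7 kcal/mol at ωB97X-D/def2-SVP and 21.0 kcal/mol at PBE0-D3(BJ)/def2-TZVP. The blind forecast of 28.0 kcal/mol for the barrier in electronic energy above the minimum at the reactant end of the path at PBE0-D3(BJ)/def2-TZVP//B3LYP-D3(BJ)/def2-SVP in the gas phase proved 7.0 kcal/mol too high.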